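In `COC(=O)C[N+:5](=[CH2:4])[O-:3].C1C[CH:6]=[CH:8]1>>COC(=O)C[N:5]1[CH2:4][C@@H:8]2CC[C@@H:6]2[O:3]1`, the bonds to be made are C4-C8 and O3-C6. The step drawn here, read from left to right, is a 1,3-dipolar cycloaddition of a nitrone to an alkene. C4-N5 drops to a single bond, and C8-C6 drops to a single bond. The nitrone carries a formal positive charge on N5 and a formal negative charge on O3; N5 is double-bonded to C4, a methylene end with two hydrogens, and its third substituent is a methylene carbon that bears the methyl ester group. The alkene is cyclobutene: C6 and C8 are the two doubly bonded carbons of a four-membered ring, each with one hydrogen and each joined to one ring methylene. In the product both formal charges are gone, and a five-membered ring of N5, C4, C8, C6 and O3 is fused to the four-membered ring at C8 and C6, both drawn as stereocentres. At the saddle point the reacting atoms form a ring of five atoms, and the shape is endo: the rest of the alkene's ring, the ring that holds C8 and C6, points to the side of N5. All barriers rest on electronic energies from B3LYP-D3(BJ)/def2-SVP; the zero of every barrier is the separated molecules; nothing was optimised in a solvent model: the gas-phase geometries are kept, and the energy in such a model is computed on them as they are. From the gas phase to a conductor-like polarizable continuum model of toluene this step's barrier goes from 7.3 kcal/mol to 8.9 kcal/mol; the shift with the change of medium is +1.6 kcal/mol. In the class as counted, 489 steps, eight of ten shifts lie from +0.9 kcal/mol to +2.4 kcal/mol, around a median of +1.6 kcal/mol; this step belongs to those counted and lies within that span. Where a further step of this class comes in, the estimate of the barrier in the conductor-like model of toluene is the value in the gas phase plus 1.6 kcal/mol; the margin on that is 0.8 kcal/mol (so far does the span reach from its median); the margin takes up the spread of the shift: how near a continuum model comes to a real solvent is another matter. For the step at hand, 7.3 kcal/mol plus 1.6 kcal/mol gives 8.9 kcal/mol, the very value computed in the conductor-like model of toluene, to the tenth; without the 1.6 kcal/mol of the rule the gap is 1.6 kcal/mol.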